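How high is the barrier when the two rings of each molecule pass through a common plane? We ran OrbMol v2, a neural network potential. The answer begins with the drawings, and for each one we read the axis first, then the atoms on either side of it, and then the groups further out.

The first drawing is `C[c:2]1c(/C=C2\S/C(=N\c3ccccn3)NC2=O)c[c:8]([CH3:5])[n:1]1-[c:7]1[cH:3]ccc[c:4]1F`, named case A. Its N1-C7 bond joins the nitrogen of a pyrrole ring to a benzene ring, and a methine bridge links the pyrrole ring to a thiazolone ring that carries a pyridyl imine. Of the four atoms beside the axis of case A, C4 bears a fluorine, C3 bears a hydrogen, C8 bears a methyl group and C2 bears a methyl group.

The second is `CC(C)N1CCc2cc(Nc3cc4c(cn3)c(N)[c:15](F)[c:13](-[c:10]3[cH:12]ncc(N)[c:16]3[CH3:11])[cH:9]4)nn2CC1=O`, named case B. Here C10-C13 joins a pyridine ring with an amino group to the carbocyclic half of an isoquinoline. That isoquinoline also carries an amino group, and a bridging nitrogen ties it to a pyrazole fused with a lactam ring. Around C10-C13 of case B, C15 bears a fluorine, C9 bears a hydrogen, C16 bears a methyl group and C12 bears a hydrogen.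

The third is `C[n:24]1c(NC(=O)c2ccc(F)cc2)n[cH:17][c:21]1-[c:23]1[c:19]([CH3:20])ccc[cH:22]1`, named case C. Its C23-C21 bond joins a benzene ring to an imidazole ring, and the carbon between the imidazole nitrogens carries a fluorobenzamide. Next to the axis of case C, N24 bears a methyl group, C17 bears a hydrogen, C19 bears a methyl group and C22 bears a hydrogen.

Each shows a biaryl-type turn through the plane. The next step is to pair the atoms that meet on each edge during the passage. In the flat form of case A C8 lines up with C3, and C2 with C4. At the saddle point C16 of case B faces C9 and C12 faces C15. Going through the plane brings C19 of case C past C17 and C22 past N24.

The contacts at each saddle point are the following. At the saddle point, where C8 of case A meets C3, H5···H3 is down to 1.85 Å. On the edge where C16 of case B faces C9, the closest contact at the saddle point is H11···H9 at 1.85 Å. At the saddle point, where C19 of case C meets C17, H20···H17 is down to 2.03 Å.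

The path of each motion can then be followed through its angle. The twist about N1-C7 of case A is about 70° at the start, 6° at the saddle point and about 65° at the end. The twist of one ring against the other of case B moves from about 65° through 6° at the saddle point to about 65°. The angle between the two ring planes of case C goes from about 70° at the start to 6° at the saddle point and to about 55° at the end.

How do the barriers rank? Read electronic energy, gas phase, counted from the starting form. The calculation gives a barrier of 23.0 kcal/mol for case A, a saddle point 13.8 kcal/mol above the start for case B and an 8.6 kcal/mol barrier for case C. Each barrier comes from one starting conformer only. Setting the values side by side gives the ranking asked for. The barriers rise in the order case C, case B, case A.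

The ends of each path complete the picture. 0.1 kcal/mol parts the two ends of case A, which count as level. Start and end of case B differ by 0.4 kcal/mol and count as level. The two minima of case C lie 0.6 kcal/mol apart, too little to call one the lower. More than the nearest groups differs from molecule to molecule. Each drawing carries its own pair of rings and its own outer chain. One saddle point was located for each molecule, and no further one was sought. One last line of the answer names the origin of the energies. The potential learned from ωB97M-V/def2-TZVPD.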